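Six atoms form the ring in which the bonds change at the saddle point of `C1CC12[CH:1]=[CH:3][CH:9]=[CH:6]2.C=C[CH:2]=[O:5]>>C=C[C@H:2]1[C@@H:1]2C3(CC3)[C@@H:6]([CH:9]=[CH:3]2)[O:5]1`: C1, C3, C9, C6, O5 and C2, and with the vinyl group as reference this transition state is endo. As drawn, from left to right, this step is a hetero-Diels-Alder reaction of a diene with a heterodienophile. The diene `[CH:3]1=[CH:1]C2([CH:6]=[CH:9]1)CC2` is a five-membered carbon ring with two double bonds, C1-C3 and C9-C6, linked through the single bond C3-C9. Its fifth ring atom, bonded to both C1 and C6, is a spiro carbon shared with a three-membered ring whose other two members are methylene groups. The diene's termini, C1 and C6, each carry one hydrogen. The heterodienophile `C=C[CH:2]=[O:5]` is an aldehyde: C2 carries a double bond to O5, a hydrogen and a vinyl group. Two bonds form, C1-C2 between two carbons and C6-O5 between carbon and oxygen. C1-C3, C9-C6 and C2-O5 each drop to a single bond, and C3-C9 rises to a double bond. New in the product is a two-atom bridge, C2 and O5, spanning C1 and C6: C2 now bears C1, O5, a hydrogen and the vinyl group, and O5 is an ether oxygen between C2 and C6. The two barriers are taken from the separated molecules; one level serves throughout, B3LYP-D3(BJ)/def2-SVP, for geometries and harmonic frequencies too; free energies are for ideal gases at 1 atm each, 298.15 K; in this class two molecules meet at the saddle point. To reach a free energy of activation the electronic barrier is corrected for zero-point energy, for thermal enthalpy and, through minus the temperature times its change, for entropy. The electronic barrier of this step, 21.1 kcal/mol, becomes 35.2 kcal/mol in free energy: the correction amounts to +14.1 kcal/mol. +13.4 kcal/mol is the entropy term by itself: where two molecules moved and turned freely, one unit does so at the saddle point, and the rest has become vibration. Four in five of 630 counted steps of the class show a correction from +14.2 kcal/mol to +15.9 kcal/mol, median +15.1 kcal/mol; this step's correction lies under that range. With only the electronic barrier of a further step in hand: add 15.1 kcal/mol, keep 0.9 kcal/mol as margin; at least four of five counted steps lay inside. This step's own sum, 36.2 kcal/mol, misses the computed 35.2 kcal/mol by 1.0 kcal/mol: outside the margin.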